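`C[N+:6](=[CH2:5])[N-:9]C(=O)C(F)(F)F.CC[C:7]#[CH:1]`

The forecaster thought of the trifluoroacetyl group on N9 at once. The step on the page is `C[N+:6](=[CH2:5])[N-:9]C(=O)C(F)(F)F.CC[C:7]#[CH:1]>>CC[C:7]1=[CH:1][N:9](C(=O)C(F)(F)F)[N:6](C)[CH2:5]1`. On the left, N6 carries a methyl group, a double bond to the methylene carbon C5 and a single bond to the negatively charged N9, and N9 bears the trifluoroacetyl group. On the right stands a terminal alkyne: C1 carries its one hydrogen and C7 carries the ethyl group. The step drawn here, read from left to right, is a 1,3-dipolar cycloaddition of an azomethine imine to an alkyne. Partner A is `[CH2:5]=[N+:6](C)[N-:9]C(=O)C(F)(F)F`, which bears C5, N6 and N9, and partner B is `[CH:1]#[C:7]CC`, which bears C1 and C7. Two bonds form, C5-C7 and N9-C1, and C5-N6 drops to a single bond. The product is a five-membered ring. C7 and C1 stay joined in it by a double bond.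

The forecaster reasoned that the trifluoroacetyl group would pull electron density out of the dipole. It thought that C5 would then be the more electrophilic end. The forecaster judged that the alkyne would bring no strong push-pull matching to the dipole. It reasoned that a linear alkyne would have to bend on the way in. The forecaster thought an alkyne should react somewhat less readily than an alkene. From there the forecaster inferred a figure for the barrier, counted from the complex of the two partners. For the saddle point the forecaster pictured C5 engaging the internal carbon C7, which it took for the nucleophilic end, probably wrongly, since the ethyl group should make the terminal carbon C1 the more nucleophilic one. The forecaster expected C5-C7 to be the more developed bond there. The forecaster thought that amide-like delocalization at N9 and the natural length of a nitrogen-carbon bond would set the distance in N9-C1. Both distances should stand well away from final bond lengths yet well inside van der Waals contact. The forecaster concluded that the transition state would be central.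

On to the calculation. The path runs in one stage. Its saddle point carries a single imaginary frequency of 329i cm-1. The height of that saddle is the next question. The setting, unless another is named: electronic energy, ωB97X-D/def2-TZVP//B3LYP-D3(BJ)/def2-SVP, the gas phase, with a barrier measured from the complex of the two partners. One figure on the way is a 7.6 kcal/mol barrier at B3LYP-D3(BJ)/def2-SVP in the gas phase, in electronic energy, above the separated molecules. Next comes a 15.9 kcal/mol barrier at ωB97X-D/def2-TZVP//B3LYP-D3(BJ)/def2-SVP in the gas phase, in electronic energy, above the complex of the two partners. The blind forecast of 22.0 kcal/mol for the barrier in electronic energy above the complex of the two partners at ωB97X-D/def2-TZVP//B3LYP-D3(BJ)/def2-SVP in the gas phase lies 6.1 kcal/mol over the calculated value. Beyond the saddle the path ends with a reaction energy of -57.0 kcal/mol at ωB97X-D/def2-TZVP//B3LYP-D3(BJ)/def2-SVP in the gas phase, in electronic energy, between the minima at the two ends of the path.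

Now the geometry. The optimised structure has C5-C7 at 2.19 Å at the transition state. The forecast of 2.25 Å for C5-C7 is 0.06 Å longer than the calculated value and counts as a hit. On the nitrogen side the structure shows N9-C1 at 2.32 Å. The forecast of 2.40 Å for N9-C1 is 0.08 Å longer than the calculated value and counts as a hit. For comparison, the finished ring has C5-C7 at 1.51 Å at the product end of the path and N9-C1 at 1.41 Å.

Reaching the saddle geometry costs each partner something. The electronic distortion energy of partner B at B3LYP-D3(BJ)/def2-SVP in the gas phase, 8.3 kcal/mol, is smaller than that of partner A, 14.3 kcal/mol. Against that cost stands an electronic interaction energy of -15.1 kcal/mol between the two distorted partners at the transition state at B3LYP-D3(BJ)/def2-SVP in the gas phase.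

Turning to electrons and bonds, bond orders are Wiberg bond orders in the IAO basis and charges are IAO charges, at B3LYP-D3(BJ)/def2-SVP. Partner B has given up 0.03 e of charge at the transition state, and partner A has taken up 0.03 e of charge at the transition state. On N9 the calculation has a charge of -0.39 e on N9 at the reactant end of the path and a charge of -0.31 e on N9 at the transition state. C1 shows a charge of -0.25 e on C1 at the reactant end of the path and a charge of -0.17 e on C1 at the transition state. The forming bonds appear as C5-C7 with a bond order of 0.32 and N9-C1 with a bond order of 0.24. The two multiple bonds of the partners appear as C5-N6 with a bond order of 1.43 and C7-C1 with a bond order of 2.52. Of the stretching of the two forming bonds in the imaginary mode, C5-C7 makes up 77%. C5-C7 has made 32% of its change in bond order at the transition state, and N9-C1 has made 21% of its change in bond order. On average the two forming bonds stand at 27% of their change in bond order. The blind forecast that the transition state would be central does not hold: the transition state is early.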